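`FC(F)(F)[C:9]#[N+:5][O-:2].CC[C:4](C)=[CH2:8]>>CC[C@@:4]1(C)[O:2][N:5]=[C:9](C(F)(F)F)[CH2:8]1`

`[CH:9]#[N+:5][O-:2].CC[C:4](C)=[CH2:8]>>CC[C@@:4]1(C)[O:2][N:5]=[CH:9][CH2:8]1`

One class holds both reactions shown: taken from left to right as drawn, either one is a 1,3-dipolar cycloaddition of a nitrile oxide to an alkene.

Both reactions start from the same alkene, `CC[C:4](C)=[CH2:8]`, in which C4 carries a methyl and an ethyl group and C8 is the methylene end, double-bonded to C4. Beside it on the left-hand side stands `FC(F)(F)[C:9]#[N+:5][O-:2]` in the trifluoromethyl member and `[CH:9]#[N+:5][O-:2]` in the hydrogen member. In each of these two, C9 is triple-bonded to N5, N5 carries a positive charge and O2 a negative one. The right-hand side of each reaction holds a single molecule: `CC[C@@:4]1(C)[O:2][N:5]=[C:9](C(F)(F)F)[CH2:8]1` in the trifluoromethyl member, `CC[C@@:4]1(C)[O:2][N:5]=[CH:9][CH2:8]1` in the hydrogen member. Its five-membered ring runs through O2, N5, C9, C8 and C4. Two bonds are new on the right-hand side: C9-C8 and O2-C4. C8-C4 drops to a single bond. C9-N5, triple on the left-hand side, is a double bond on the right-hand side, and the formal charges on N5 and O2 are gone. The one group changed is the one on C9: a trifluoromethyl group in one member, a hydrogen in the other. On both sides it sits directly on C9, an atom whose bonds change.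

For both members the reaction energy is taken between the separate, relaxed molecules of the two sides, right-hand side less left-hand side; two reaction energies within 1.0 kcal/mol of each other are too close to call; otherwise the more negative one is named as the lower; the four numbers rest on the structures optimised at B3LYP-D3(BJ)/def2-SVP; neither the kind of energy nor the medium changes: each number is an electronic reaction energy in the gas phase. Taken at B3LYP/def2-SVP, the reaction energy is -46.5 kcal/mol in the trifluoromethyl member's case and -40.4 kcal/mol in the hydrogen member's; the two differ by 6.1 kcal/mol, with the trifluoromethyl member the lower. For the reaction energy at B3LYP-D3(BJ)/def2-SVP the calculation returns -53.4 kcal/mol for the trifluoromethyl member and -45.8 kcal/mol for the hydrogen member; the two differ by 7.6 kcal/mol, with the trifluoromethyl member the lower. On paper, the hydrogen member's reaction forwards and the trifluoromethyl member's backwards add up to an exchange, whose energy is the hydrogen member's reaction energy less the trifluoromethyl member's. Between B3LYP/def2-SVP and B3LYP-D3(BJ)/def2-SVP the shifts in reaction energy are -6.9 kcal/mol for the trifluoromethyl member, -5.4 kcal/mol for the hydrogen member; that takes the difference from +6.1 kcal/mol to +7.6 kcal/mol: a change of 1.5 kcal/mol. In this class, where 865 pairs of 961 reactions are counted, a reaction energy shifts by 7.4 kcal/mol in the median, a difference by 0.6 kcal/mol (sizes only); eight in ten differences change by 1.3 kcal/mol at most; a lower member can be named at B3LYP/def2-SVP in 597 pairs: at B3LYP-D3(BJ)/def2-SVP the same member is lower in 528, the other in 8, and the call is too close in 61; this pair was itself counted. Given a further pair from this class, no correction is applied: the difference at B3LYP/def2-SVP is taken over at B3LYP-D3(BJ)/def2-SVP, and eight times out of ten that misses by 1.3 kcal/mol or less; the lower member stays the lower in 528 of 597 pairs that can be ranked; single reaction energies are shifted at least twice as much, 7.4 kcal/mol against 0.6 kcal/mol in the median; the accuracy of either level is not what these counts test. In this pair the difference changes by 1.5 kcal/mol, outside the rule's 1.3 kcal/mol; and the trifluoromethyl member keeps the lower reaction energy from B3LYP/def2-SVP to B3LYP-D3(BJ)/def2-SVP.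

How often such an estimate holds was counted on some computed cases of the class; for further cases it may hold less often.

On the same geometries the more reliable ωB97M-V/def2-TZVP gives reaction energies of -60.6 kcal/mol for the trifluoromethyl member and -51.9 kcal/mol for the hydrogen member.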